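`O=C[C:3]([CH:5]=[CH2:6])=[CH2:7].C1CC1[CH:1]=[O:4]`

The ring in which the bonds change holds six atoms, C1, O4, C7, C3, C5 and C6, labelled in `O=C[C:3]([CH:5]=[CH2:6])=[CH2:7].C1CC1[CH:1]=[O:4]>>O=C[C:3]1=[CH:5][CH2:6][C@H:1](C2CC2)[O:4][CH2:7]1`. Four of these atoms are the carbon chain of the diene: C7 is double-bonded to C3, C3 is single-bonded to C5, and C5 is double-bonded to C6. C6 and C7 are unsubstituted methylene ends, C5 carries one hydrogen, and C3 carries a formyl group. The other two atoms are the carbonyl unit of an aldehyde, with C1 double-bonded to O4; C1 carries one hydrogen and a cyclopropyl group. The approach is endo, with cyclopropyl as the reference group. In one step, two bonds form: C6-C1 joins carbon to carbon, and C7-O4 joins carbon to oxygen. C1-O4 drops to a single bond, as do C3-C7 and C6-C5, while C5-C3 rises to a double bond. What is new in the product is a ring containing one oxygen, O4, which now links C1 and C7. C1 is a stereocentre bearing the cyclopropyl group, and C6 is a ring methylene.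

This reaction's class has a card (the numbers of one class's reactions, counted together), which rests on 30 reactions of our own computing; each is, as drawn, a hetero-Diels-Alder reaction of a diene with a heterodienophile; without exception they pair a 2-substituted open-chain diene with an aliphatic aldehyde; for each the path counted is the one that takes the endo approach. At ωB97M-V/def2-TZVP//B3LYP-D3(BJ)/def2-SVP in the gas phase, all energies are electronic; a barrier counts from the separated molecules. On the card the middle eight tenths of the barriers run from 19.1 kcal/mol to 29.4 kcal/mol, around a median of 27.0 kcal/mol. Tried on its own members, each left out in turn, the median of the others misses the calculated barrier by 2.6 kcal/mol on the mean; 60% of these estimates lie within two kcal/mol. The estimate for this reaction is 27.0 kcal/mol: the median of the members beside it. 24.1 kcal/mol is the barrier from this reaction's own calculation. That lies inside the span of the card's middle eight tenths. The estimate is 2.9 kcal/mol too high; this miss is about as large as the card's mean error, 2.6 kcal/mol. At the saddle point, for C6-C1 the card's middle eight tenths run from 2.03 Å to 2.10 Å, the card's estimate is 2.06 Å, the calculated length 2.13 Å; for C7-O4 the card's middle eight tenths run from 1.95 Å to 2.04 Å, the card's estimate is 2.00 Å, the calculated length 1.89 Å.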